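Bonds to make and break in `C/[C:3]([CH3:1])=[CH:2]/[CH:9]=[N:5]/c1ccc(F)cc1>>C[C:3](=[CH2:1])/[CH:2]=[CH:9]\[NH:5]c1ccc(F)cc1`: H1-N5 is the new bond, and H1-C1 is lost. The step drawn here, read from left to right, is a [1,5] sigmatropic shift of hydrogen from a methyl group, cis to the imine carbon and facing the lone pair of nitrogen, to the nitrogen of a 1-azadiene, giving a dienamine.

Left side: an imine, with its double bond at C9-N5, whose carbon C9 is joined through C2-C9 to the alkene double bond C3-C2. Reading from the methyl carbon C1 to the nitrogen, the chain runs C1, C3, C2, C9, N5, five heavy atoms. C1 carries three hydrogens, H1 among them, and N5 carries none. N5 bears a para-fluorophenyl group, drawn trans to C2 across the imine double bond. C3 bears a second methyl group, unlabelled, drawn trans to C9.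

Right side: a secondary amine at N5, whose one hydrogen is H1, and a diene on the carbons. C1 is now a terminal methylene carbon with two hydrogens. Along the chain, C1-C3 rises to a double bond, C3-C2 drops to a single bond, C2-C9 rises to a double bond and C9-N5 drops to a single bond. The new C2-C9 double bond is drawn cis, C3 and N5 on the same side. Neither side carries a formal charge.

The class is one in which one molecule becomes another; the level is B3LYP-D3(BJ)/def2-SVP in the gas phase, for geometries and harmonic frequencies too; both reaction energies are differences between the reactant and the product, each at its lowest located minimum, product side less reactant side. The electronic reaction energy of this step, 3.4 kcal/mol, becomes 4.2 kcal/mol with zero-point energy: the correction amounts to +0.8 kcal/mol. Every vibration keeps some energy even at absolute zero, its zero-point energy; the number of molecules stays the same, so no free motion is traded for vibration: the correction comes from vibrations that have grown stiffer or softer. Leaving the class aside and counting all 14,077 computed steps in which one molecule becomes another, none larger than 26 non-hydrogen atoms, the correction has a median of 0.0 kcal/mol, and four in five lie between -0.9 kcal/mol and +1.8 kcal/mol; for any such step of a class not counted here the electronic reaction energy stands as the estimate; margin 1.8 kcal/mol. For the 71 steps counted in this class alone the correction has a median of +0.9 kcal/mol and spans +0.8 kcal/mol to +1.2 kcal/mol in four cases of five; the step told here stands at the lower end of that range. On a further step of the class the estimate of the reaction energy with zero-point energy is its electronic reaction energy plus 0.9 kcal/mol, give or take 0.3 kcal/mol, that range's farthest reach from its median; such a margin covers the correction alone and says nothing of how accurate either reaction energy is. This step by the coarser rule: 3.4 kcal/mol unchanged, against 4.2 kcal/mol from the calculation, a gap of 0.8 kcal/mol, inside that rule's margin of 1.8 kcal/mol. The class's rule yields 3.4 kcal/mol plus 0.9 kcal/mol, that is 4.3 kcal/mol, and leaves 0.1 kcal/mol to the computed 4.2 kcal/mol: inside the class's margin of 0.3 kcal/mol; the nearer estimate is the class's.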